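Can you walk me through what happens to this ring ketone, and how high its barrier is?

Let us begin with the drawing, `Fc1cc(F)cc([C:9]2=[C:1](C(F)(F)F)[CH2:3][C:5](=[O:6])[CH2:8]2)c1>>[O+:6]#[C-:5].Fc1cc(F)cc([C:9](=[CH2:8])[C:1](C(F)(F)F)=[CH2:3])c1`, and with the groups that sit on or next to the reacting atoms. C1 carries a trifluoromethyl group. C9 carries a phenyl ring with two fluorine atoms, each meta to the point of attachment. C3 and C8 are methylene carbons, each bearing two hydrogens, and C5 between them is the carbonyl carbon, double-bonded to O6.

The step drawn here, read from left to right, is a cheletropic loss of carbon monoxide from a cyclic ketone to a diene.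

The ketone has a carbocycle of five members. Going round it, C9 is double-bonded to C1, C1 is single-bonded to C3, C3 to C5, C5 to C8, and C8 back to C9. Two bonds break, and they are the two ring bonds of the carbonyl carbon: C3-C5 breaks and C8-C5 breaks. C5 and O6 leave the ring as a molecule of their own, and C5-O6 rises to a triple bond. In the remaining carbon chain, C8-C9 rises to a double bond, C1-C3 rises to a double bond, and C9-C1 drops to a single bond.

What is new in the diene `[CH2:8]=[C:9]([C:1](=[CH2:3])C(F)(F)F)c1cc(F)cc(F)c1` is an open chain with two carbon-carbon double bonds: C8 and C3 are now methylene ends, while C9 keeps the fluorinated phenyl ring and C1 the trifluoromethyl group. The other product, `[C-:5]#[O+:6]`, has a formal positive charge on O6 and a formal negative charge on C5.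

Electronic energies in the gas phase, barriers from the reactant at its lowest located minimum; both levels on geometries from B3LYP-D3(BJ)/def2-SVP. Between B3LYP-D3(BJ)/def2-SVP and ωB97M-V/def2-TZVP this step's barrier moves by +1.0 kcal/mol: from 54.9 kcal/mol to 55.9 kcal/mol. Over 378 steps of the class, computed alike, that change has a median of +2.5 kcal/mol; its middle eight tenths run from +1.2 kcal/mol to +3.4 kcal/mol: this step lies under the lower end of that span. In eight of ten or more of these steps the class's median, added to the barrier at B3LYP-D3(BJ)/def2-SVP, gave the barrier at ωB97M-V/def2-TZVP to within 1.3 kcal/mol: on a next step of the class computed alike allow for that much. For this step the sum is 57.4 kcal/mol and the barrier at ωB97M-V/def2-TZVP 55.9 kcal/mol: 1.5 kcal/mol apart, outside the allowance.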